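The bonds to be made and broken in `C=[C:4]([O:6][C:8](=C)C)[O:9]C>>C=[C:8](C)[O:9]C.C=[C:4]=[O:6]` are these: C8-O9 has to be made, and C8-O6 and C4-O9 have to be broken. What is called its class here: steps of two public data sets, computed anew, whose bonds form, break and change in order between the same elements and in the same pattern as this one's. The reactant is a single open-chain molecule in which O6 links two carbons, C4 and C8, and each of these carbons carries a double bond to a methylene end. C4 bears two oxygens, O6 and O9, and O9 belongs to a methoxy group. C8 bears O6 and a methyl group. Neither C4 nor C8 carries a hydrogen. The methyl carbon on O9, the methyl group on C8 and the two methylene ends stand outside the bonds that change, as do all the carbon-hydrogen bonds. Both products draw all their atoms from this one molecule, and the drawn equation holds no second reagent. O6 stays on C4 and parts from C8, while O9 parts from C4 and attaches to C8, and in this way the methoxy group passes from C4 to C8. C4-O6 rises to a double bond. At the saddle point, C4, O6, C8 and O9 form a ring of four atoms. One molecule enters the step and two leave it. The new C8-O9 bond gives an enol ether, in which C8 bears the methoxy group, its methyl group and its methylene end. The new double bond between C4 and O6 gives ketene, in which C4 bears two double bonds, one to its methylene end and one to O6. Barriers from the minimum at the reactant end of the path, in electronic energy, in the gas phase, on geometries optimised at B3LYP-D3(BJ)/def2-SVP. -1.5 kcal/mol: by so much this step's barrier moves from B3LYP/def2-SVP, 62.9 kcal/mol, to B3LYP-D3(BJ)/def2-SVP, 61.4 kcal/mol. Over 112 steps of the class, computed alike, that change has a median of -0.7 kcal/mol; its middle eight tenths run from -1.5 kcal/mol to -0.1 kcal/mol: this step lies at the lower edge of that span. What to allow for on a next step of this class computed alike: 0.8 kcal/mol around the barrier at B3LYP/def2-SVP with the class's median added, as in eight of ten or more of these steps. For this step too the sum came within the allowance: 62.2 kcal/mol, 0.8 kcal/mol from its barrier at B3LYP-D3(BJ)/def2-SVP; with nothing added the two barriers lie 1.5 kcal/mol apart; this step is one of the 112 steps counted.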